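Start with the groups around the reacting atoms, and read them off the step as drawn: `C[C:9](=[O:4])/[C:7](C(F)(F)F)=[C:2](/C)[CH3:6]>>C/[C:9]([OH:4])=[C:7](\C(F)(F)F)[C:2](C)=[CH2:6]`. The step drawn here, read from left to right, is a [1,5] sigmatropic shift of hydrogen from a methyl group, cis to the carbonyl group, to the oxygen of an enone or enal, giving a dienol.

What do you have on the left? An open-chain enone, `C[C:9](=[O:4])[C:7](=[C:2](C)[CH3:6])C(F)(F)F`, with its carbonyl group at C9 and O4 and its carbon-carbon double bond between C7 and C2. What sits on C7? A trifluoromethyl group. C2 bears two methyl groups, and C6 is the one of them that carries H6. C9 bears a methyl group of its own. And on the right? A dienol, `[CH2:6]=[C:2](C)/[C:7](=[C:9](/C)[OH:4])C(F)(F)F`, with a hydroxyl group on C9 and a methylene end at C6.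

Now follow the chain from C6 through C2, C7 and C9 to O4. You count five atoms, with H6 on C6 in the enone and on O4 in the dienol. Which bonds to hydrogen are new, and which are gone? H6-O4 forms, and H6-C6 breaks. What happens along the chain itself? C9-O4 drops to a single bond, and C7-C9 rises to a double bond. C2-C7 drops to a single bond, and C6-C2 rises to a double bond.

Each reaction energy is the difference between the reactant and the product, each at its lowest located minimum: what the product side has, less what the reactant side has; a single level serves throughout, B3LYP-D3(BJ)/def2-SVP in the gas phase, for geometries and harmonic frequencies too; in this class one molecule becomes another; 298.15 K, every species an ideal gas at 1 atm. The correction of this step is +1.0 kcal/mol: its reaction energy is 6.6 kcal/mol in electronic energy and 7.6 kcal/mol in free energy. By itself the entropy term is +0.5 kcal/mol: no molecule is gained or lost, so little free motion is traded for vibration or back; zero-point energy and thermal enthalpy make up the other +0.5 kcal/mol of the correction. Leaving the class aside and counting all 14,077 computed steps in which one molecule becomes another, none larger than 26 non-hydrogen atoms, around a median of 0.0 kcal/mol, four in five of the corrections lie from -1.7 kcal/mol to +2.8 kcal/mol; a step of an unknown class can go by its electronic reaction energy alone, give or take 2.8 kcal/mol. In this class by itself 153 steps are counted: a median correction of +1.3 kcal/mol, with four in five from +0.9 kcal/mol to +1.9 kcal/mol; the step told here stands inside that range. For a further step of the class: add 1.3 kcal/mol to its electronic reaction energy to obtain the one in free energy; margin 0.6 kcal/mol (how far that range reaches from its median); the margins told here describe the correction's spread, not the reaction energy's accuracy. Here the rule by the count of molecules leaves 6.6 kcal/mol as it stands, and the calculation gives 7.6 kcal/mol: a gap of 1.0 kcal/mol, inside that rule's margin of 2.8 kcal/mol. With the class's median instead, 6.6 kcal/mol plus 1.3 kcal/mol makes 7.9 kcal/mol, 0.3 kcal/mol away from the computed 7.6 kcal/mol, inside the class's margin of 0.6 kcal/mol; here the class's rule comes nearer.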